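`C=[CH:8][O:4]C.N=[C:1]=[O:9]`

On first seeing the two structures, the forecaster thought of a lone pair on the ether oxygen O4 reaching for the central carbon C1 of the cumulene. The drawn reaction is `C=[CH:8][O:4]C.N=[C:1]=[O:9]>>[H]/N=[C:1](/[O:9][CH:8]=C)[O:4]C`, and partner A is `N=[C:1]=[O:9]`, which bears C1 and O9, and partner B is `C=[CH:8][O:4]C`, which bears O4 and C8. As drawn, O4-C1 forms, C8-O9 forms and C8-O4 breaks, so the vinyl group passes from one oxygen to the other while the methoxy group ends up on the imidate carbon. The reacting atoms O4, C1, O9 and C8 form a ring of four atoms at the transition state.

The forecaster reasoned that the attack of O4 on C1 should be the driving event of the step. It reasoned that this contact would therefore stand close to the length of a full single bond at the saddle point. The forecaster pictured the vinyl carbon as leaving O4 like a cation toward an anion-like O9, and it thought that this transfer would trail the attack. The contact between C8 and O9 was therefore expected to remain long. For the barrier, the forecaster argued that the small ring would align the changing bonds poorly, and it assumed that the absence of a solvent would leave the separation of charge unassisted. Weighing the attack against the migration, the forecaster concluded that the saddle point should lie midway between the two ends of the path.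

The optimised saddle point carries a single imaginary frequency of 691i cm-1, and its geometry can be taken one bond after the other. For the contact between the ether oxygen and the cumulene carbon the calculation finds an O4-C1 distance of 1.51 Å at the transition state. The forecast of 1.58 Å for O4-C1 came out 0.07 Å too long, which counts as a hit. The contact that receives the vinyl carbon shows a C8-O9 distance of 1.84 Å. On this second distance, the forecast of 2.05 Å for C8-O9 came out 0.21 Å too long. The bond that is given up stands at a C8-O4 distance of 1.74 Å, against a C8-O4 distance of 1.37 Å at the reactant end of the path.

How far the electronic reorganisation has come is a separate question; the bond orders are of Wiberg's kind, in the IAO basis and the charges are IAO charges, at B3LYP-D3(BJ)/def2-SVP. By that count, O4-C1 has covered 70% of the way to its product bond order at the transition state, while C8-O9 has covered 44% of the way to its product bond order. For the breaking bond, C8-O4 has covered 51% of the way to its product bond order, and the three forming and breaking bonds have made 55% of their change in bond order on average. Regarding the place of the saddle point on the path, the blind forecast that the transition state would be central holds: the saddle point is central.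

The height of the barrier remains. As a convention, unless something else is named, an energy here is an electronic energy at ωB97M-V/def2-TZVP on geometries from B3LYP-D3(BJ)/def2-SVP in the gas phase, and a barrier is counted from the complex of the two partners. The two ends of the path are separated by an 8.2 kcal/mol reaction energy in electronic energy between the minima at the two ends of the path at ωB97M-V/def2-TZVP//B3LYP-D3(BJ)/def2-SVP in the gas phase. Between them the saddle point stands at a barrier of 70.8 kcal/mol in electronic energy above the complex of the two partners at ωB97M-V/def2-TZVP//B3LYP-D3(BJ)/def2-SVP in the gas phase. The blind forecast of 37.0 kcal/mol for the barrier in electronic energy above the complex of the two partners at ωB97M-V/def2-TZVP//B3LYP-D3(BJ)/def2-SVP in the gas phase came out 33.8 kcal/mol too low.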